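`CC(C)[C:5]#[N+:8][C-:7](C)C.C[N:9]=[CH2:3]`

One group separates the two reactions: the substituent on C5 is isopropyl in one member and hydrogen in the other. The isopropyl member is drawn as `CC(C)[C:5]#[N+:8][C-:7](C)C.C[N:9]=[CH2:3]>>CC(C)[C:5]1=[N:8][C:7](C)(C)[N:9](C)[CH2:3]1`, the hydrogen member as `C[C-:7](C)[N+:8]#[CH:5].C[N:9]=[CH2:3]>>C[C:7]1(C)[N:8]=[CH:5][CH2:3][N:9]1C`. All else is common to both. C7 carries two methyl groups and a formal negative charge, N8 carries a formal positive charge, and the second partner is one and the same molecule, `[CH2:3]=[N:9]C`, with its methyl group on N9 and its methylene end at C3.

Where does the change sit relative to the reacting atoms? Two bonds form, C5-C3 and C7-N9, while C3-N9 drops to a single bond and C5-N8 drops to a double bond. C5 is one end of a new bond, and the group stands directly on that atom. C7 lies on the other side of N8, at one end of the second new bond, and the group is not attached there.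

That leaves three questions open. What happens to the barrier when hydrogen on C5 gives way to isopropyl? Does the transition state look different at C5-C3, the bond on the changed atom, and at C7-N9, the bond beyond N8? And where does each member end?

Start with the barrier. As a convention, what follows is electronic energy at ωB97M-V/def2-TZVP on geometries from B3LYP-D3(BJ)/def2-SVP in the gas phase, with each barrier counted from the separated molecules, wherever nothing else is named. Across the pair, from the hydrogen member to the isopropyl member the barrier in electronic energy above the separated molecules at ωB97M-V/def2-TZVP//B3LYP-D3(BJ)/def2-SVP in the gas phase goes down by 1.3 kcal/mol, from 2.7 kcal/mol to 1.4 kcal/mol.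

Now the two transition states. Bond orders are Wiberg bond orders in the IAO basis, at B3LYP-D3(BJ)/def2-SVP. Where on the path does each saddle point stand? The transition state is early in both members.

The bond to ask about next is C5-C3, which carries the changed group at one end. How much of its change in bond order has it made in each member? Then C7-N9, across N8 from the change: how much of its change has it made? And how evenly do the two forming bonds move? The two members are about the same in the mean share of their change in bond order that the two forming bonds have made, the share of its change in bond order that C5-C3 has made, the share of its change in bond order that C7-N9 has made and the synchronicity, all at the transition state.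

Where does each member end? Each product, `CC(C)[C:5]1=[N:8][C:7](C)(C)[N:9](C)[CH2:3]1` and `C[N:9]1[CH2:3][CH:5]=[N:8][C:7]1(C)C`, is a five-membered ring. The group of each member stays on C5, now a ring atom. For the whole step, the reaction energy in electronic energy between the separate, relaxed molecules of the two sides at ωB97M-V/def2-TZVP//B3LYP-D3(BJ)/def2-SVP in the gas phase for the isopropyl member, -71.1 kcal/mol, is lower than that for the hydrogen member, -68.4 kcal/mol.

One question remains: how does the barrier look with the method that produced the geometries? There, the barrier in electronic energy above the separated molecules at B3LYP-D3(BJ)/def2-SVP in the gas phase for the isopropyl member, -1.6 kcal/mol, is lower than that for the hydrogen member, 0.1 kcal/mol.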